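How high is the barrier of this step, and what do its atoms do on the way?

Take the groups at the reacting atoms straight from the reaction as drawn: `Cl[C:3]#[N+:7][O-:9].CS(=O)(=O)[C:8]#[N:5]>>CS(=O)(=O)[c:8]1[o:9][n:7][c:3](Cl)[n:5]1`. A chlorine sits on C3, and a methylsulfonyl group sits on C8, joined through its sulfur. The step drawn here, read from left to right, is a 1,3-dipolar cycloaddition of a nitrile oxide to a cyano group.

One molecule, `[O-:9][N+:7]#[C:3]Cl`, is the nitrile oxide: C3 is triply bonded to N7, and N7 is singly bonded to O9, with a formal positive charge on N7 and a formal negative charge on O9. The other, `CS(=O)(=O)[C:8]#[N:5]`, holds the cyano group, with C8 triply bonded to N5, and its sulfur carries two oxygens and a methyl group. Two bonds form: C3-N5 joins the carbon of the nitrile oxide to the cyano nitrogen, and O9-C8 joins the oxygen of the nitrile oxide to the cyano carbon. C3-N7 and N5-C8, triple in the reactants, are ring bonds in the product, `CS(=O)(=O)[c:8]1[n:5][c:3](Cl)[n:7][o:9]1`, which carries no formal charge on N7 or O9. That product is a five-membered ring, running O9, N7, C3, N5, C8 and back to O9. At the saddle point the reacting atoms form a ring of five atoms.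

The structures are the gas-phase ones throughout, and a solvent model is laid on them in single-point calculations; barriers are heights above the separated molecules; the level is B3LYP-D3(BJ)/def2-SVP throughout, and the kind of energy is electronic. In the gas phase this step's barrier is 2.7 kcal/mol; in a conductor-like polarizable continuum model of acetonitrile it is 6.4 kcal/mol: the change of medium shifts the barrier by +3.7 kcal/mol. Among the steps counted for the class, 66 in all, the shift of the barrier has +3.7 kcal/mol as its median and +2.7 kcal/mol to +5.1 kcal/mol as the span of eight in ten; this step belongs to those counted and lies within that span. Where a further step of this class comes in, the barrier in the conductor-like model of acetonitrile is estimated as the one in the gas phase plus 3.7 kcal/mol; that estimate has a margin of 1.4 kcal/mol, the span's greatest distance from the median; no error of a continuum model is in that margin, only the spread of the shift. Put to this step, the rule gives 2.7 kcal/mol plus 3.7 kcal/mol, or 6.4 kcal/mol: to the tenth the barrier computed in the conductor-like model of acetonitrile; with nothing added the gap would be 3.7 kcal/mol.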